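The molecule `C=COC/C=C/C1CC1` carries a cyclopropyl ring on one carbon of a carbon-carbon double bond and a methylene group on the other, and that methylene group is joined through an oxygen to a vinyl group. The step as drawn is `C1CC1/[CH:3]=[CH:6]/[CH2:9][O:4][CH:5]=[CH2:8]>>C1CC1[C@@H:3]([CH2:8][CH:5]=[O:4])[CH:6]=[CH2:9]`. C3 bears the cyclopropyl ring and one hydrogen and is doubly bonded to C6. C6 is singly bonded to C9, the methylene carbon, and C9 is bonded to O4. The other side of O4 holds C5, doubly bonded to the terminal methylene carbon C8. Along the chain the atoms run C3, C6, C9, O4, C5, C8, with a double bond at each end and two carbon termini, C3 and C8, that share no bond in the reactant.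

The product `[CH2:9]=[CH:6][C@H:3]([CH2:8][CH:5]=[O:4])C1CC1` has these two termini joined. C3 now holds four different groups: its hydrogen, the cyclopropyl ring, a vinyl group made of C6 and C9, and the methylene carbon C8. C8 is bonded to C5, and C5 bears one hydrogen and O4 as an aldehyde group. The product is drawn as a single configuration at C3, whereas the reactant has no stereocentre. No atom of the cyclopropyl ring bears a label, and the ring is drawn intact on both sides. C8-C3 forms and O4-C9 breaks. C5-O4 rises to a double bond and C9-C6 rises to a double bond, while C8-C5 drops to a single bond and C6-C3 drops to a single bond. These changes belong to the same step.

No structure was relaxed in a solvent: each number there rests on single points at the gas-phase geometries and is set against the gas phase; energies are electronic, at B3LYP-D3(BJ)/def2-SVP, the barrier counted from the minimum at the reactant end of the path; 0.5 kcal/mol or less counts as about the same. At the saddle point the atoms C3, C6, C9, O4, C5 and C8 form a ring of six atoms in a boat shape. For passage through this boat the calculation gives a barrier of 30.7 kcal/mol in the gas phase. In the conductor-like model acetonitrile lowers the barrier by 2.0 kcal/mol and toluene lowers it by 1.0 kcal/mol. In SMD acetonitrile lowers the barrier by 1.4 kcal/mol and toluene lowers it by 0.8 kcal/mol. The two continuum models part most for acetonitrile: SMD gives a barrier 0.6 kcal/mol higher than the conductor-like model. Charges are IAO charges. The labelled atoms are the five carbons C3, C6, C9, C5 and C8 and the oxygen O4 of the chain as drawn, and at them C8-C3 forms, O4-C9 breaks, C5-O4 rises to a double bond, C9-C6 rises to a double bond, C8-C5 drops to a single bond and C6-C3 drops to a single bond. Signs aside, the labelled atoms bear 0.20 e more charge at the transition state than at the reactant end of the path. Take 100 steps computed alike whose labelled atoms bear over 0.10 e more charge, signs aside, at the transition state: acetonitrile in the conductor-like model lowers the barrier in 64 of them, leaves it about the same in 20 and raises it in 16; this step is among the 64 with the lower barrier; in SMD acetonitrile lowers this step's barrier.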